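Take the bonds that have to be made and broken in `C[B:8](C)[CH2:6][C:7](c1cccc(C#N)c1)=[O:3]>>C[B:8](C)[O:3][C:7](c1cccc(C#N)c1)=[CH2:6]`: B8-O3 forms and B8-C6 breaks. The step drawn here, read from left to right, is a 1,3-shift of boron from carbon to oxygen in an alpha-boryl ketone.

What do you see at boron in the reactant? B8 carries two methyl groups and C6, so all three of its bonds go to carbon, and it has no bond to oxygen. What is C6? It is a methylene carbon with two hydrogens, set between B8 and C7. C7 is the carbonyl carbon: it holds O3 by a double bond, it is joined to C6 on one side, and on the other it bears a benzene ring. And O3? In the reactant it is bonded to C7 alone, so B8 and O3 are linked only through C6 and C7.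

Where is the cyano group? It stands on the benzene ring, meta to the ring carbon joined to C7, and none of its atoms carries a label. Nothing changes at the methyl groups, the benzene ring or the cyano group, and you will find no formal charge anywhere in the drawing.

Count the atoms of the reacting chain: B8, C6, C7, O3, four in all. Two further bonds change in the same step. C6-C7 rises to a double bond, and C7-O3 drops to a single bond.

What is new in the product? B8 now bears O3 in place of C6, O3 links B8 to C7, and C6 is a terminal methylene carbon doubly bonded to C7.

Counted from the reactant at its lowest located minimum: electronic energies, gas phase, geometries from B3LYP-D3(BJ)/def2-SVP throughout. The barrier of this step: 8.8 kcal/mol at M06-2X/def2-TZVP; 9.3 kcal/mol at ωB97M-V/def2-TZVP; the move, +0.5 kcal/mol. In its class, 64 steps computed alike, the same change comes to +0.5 kcal/mol in the median and to between +0.1 kcal/mol and +1.0 kcal/mol in eight of ten: this step lies inside that span. Between M06-2X/def2-TZVP and ωB97M-V/def2-TZVP the class's median move is small, +0.5 kcal/mol: on a next step of this class computed alike it is the allowance that counts: 0.5 kcal/mol around the barrier at M06-2X/def2-TZVP with the median added, as in eight of ten or more of these steps. For this step too the sum came within the allowance: 9.3 kcal/mol, 0.0 kcal/mol from its barrier at ωB97M-V/def2-TZVP; taken as it is, the barrier at M06-2X/def2-TZVP misses that at ωB97M-V/def2-TZVP by 0.5 kcal/mol; this step is one of the 64 steps counted.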